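The reactant `Fc1cccc([CH2:5][CH2:3][O:9][CH:4]=[O:1])c1` is a formate ester of a two-carbon chain that ends in an aromatic ring. Along the chain, C3 is a methylene carbon bonded to the ester oxygen O9 and to C5. C5 is another methylene carbon, bonded to C3, to a ring carbon and to two hydrogens, of which H5 is the one that moves. O9 is bonded to C4, the formyl carbon, which carries one hydrogen and the carbonyl oxygen O1. The aromatic ring bears one fluorine, placed meta to the ring carbon that holds C5. The step as drawn is `Fc1cccc([CH2:5][CH2:3][O:9][CH:4]=[O:1])c1>>[OH:1][CH:4]=[O:9].Fc1cccc([CH:5]=[CH2:3])c1`. The step drawn here, read from left to right, is an ester pyrolysis (syn elimination of an acid from a carboxylic or carbonic ester).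

Three of the reacting atoms belong to the ester unit, O1, C4 and O9, and three to the chain, C3, C5 and H5. The carbonyl oxygen O1 is the atom that receives the hydrogen: H5-O1 forms and H5-C5 breaks. C3-O9 breaks, and this parts the chain from the ester oxygen. Between the two chain carbons, C5-C3 rises to a double bond. In the ester unit, O9-C4 rises to a double bond and C4-O1 drops to a single bond, while C4 keeps its own hydrogen. At the saddle point the reacting atoms form a ring of six atoms. The aromatic ring and its fluorine stand outside the bonds that change. Two molecules result: formic acid `O=CO`, and the fluorinated styrene `[CH2:3]=[CH:5]c1cccc(F)c1`, with the ring on C5 of its new double bond.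

Barriers from the reactant at its lowest located minimum, in electronic energy, in the gas phase, on geometries optimised at B3LYP-D3(BJ)/def2-SVP. The barrier of this step: 51.8 kcal/mol at M06-2X/def2-TZVP; 50.2 kcal/mol at ωB97M-V/def2-TZVP; the move, -1.6 kcal/mol. Of its class 151 steps are computed alike: for them that move has a median of -2.5 kcal/mol, and eight of ten lie between -2.8 kcal/mol and -1.5 kcal/mol: this step lies inside that span. In eight of ten or more of these steps the class's median, added to the barrier at M06-2X/def2-TZVP, gave the barrier at ωB97M-V/def2-TZVP to within 1.0 kcal/mol: on a next step of the class computed alike allow for that much. On this step itself 51.8 kcal/mol with the median added gives 49.3 kcal/mol, 0.9 kcal/mol from the 50.2 kcal/mol at ωB97M-V/def2-TZVP: within that allowance; without the median added the miss is 1.6 kcal/mol; this step is itself among the 151 steps counted.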